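`C[C:6](Br)=[CH2:2].Clc1ccc([C:1](=[O:4])[O:7][OH:5])cc1>>C[C@:6]1(Br)[CH2:2][O:5]1.Clc1ccc([C:1]([OH:4])=[O:7])cc1`

`C[C:6](Br)=[CH2:2].Fc1c(F)c(F)c([C:1](=[O:4])[O:7][OH:5])c(F)c1F>>C[C@@:6]1(Br)[CH2:2][O:5]1.Fc1c(F)c(F)c([C:1]([OH:4])=[O:7])c(F)c1F`

Read from left to right, both reactions drawn here are of one class: each is an epoxidation of an alkene by a peracid (the Prilezhaev reaction).

Same in the 4-chlorophenyl member and the pentafluorophenyl member: the alkene, a three-carbon chain with its double bond between C2 and C6. C2 is a bare methylene end; C6 carries a bromine and a methyl group. The other reactant in each is a peracid: C1 is the carbonyl carbon, double-bonded to O4 and single-bonded to O7, O7 is joined to O5, and O5 carries H5.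

The bond changes are also shared. C2-O5 and C6-O5 form, so O5 ends up bonded to both alkene carbons. O5-O7 breaks and O5-H5 breaks, and H5 moves onto O4 as the new H5-O4 bond. C2-C6 drops to a single bond, O7-C1 rises to a double bond, and C1-O4 drops to a single bond.

The one thing that differs is the aryl group on C1: a phenyl ring with a chlorine para to C1 in the 4-chlorophenyl member, and a phenyl ring with fluorine on all five remaining ring carbons in the pentafluorophenyl member. This group is attached directly to C1, whose two oxygen bonds change order. The ring carbon at that attachment has no bond change of its own, and O5 lies two bonds from C1.

One product is an epoxide, a three-membered ring of two carbons and one oxygen, with the bromine and the methyl group on one ring carbon. Its ring oxygen is O5. The other product is a carboxylic acid that keeps C1 and its aryl group, with O7 as the carbonyl oxygen and O4 as the hydroxyl oxygen bearing H5.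

Which barrier is the lower is said only for gaps over 1.0 kcal/mol; the two barriers have one kind of zero: the separated molecules; every barrier below is an electronic energy at B3LYP-D3(BJ)/def2-SVP; no structure is optimised anew in the solvent model: the geometries are the gas-phase ones.

In the gas phase, the 4-chlorophenyl member has a barrier of 13.9 kcal/mol and the pentafluorophenyl member one of 11.9 kcal/mol: the two lie 2.0 kcal/mol apart, and the pentafluorophenyl member has the lower barrier.

The barriers in a conductor-like polarizable continuum model of acetonitrile are 11.6 kcal/mol for the 4-chlorophenyl member and 9.6 kcal/mol for the pentafluorophenyl member; the pentafluorophenyl member's is the lower by 2.0 kcal/mol.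

Set against the gas phase, the conductor-like model of acetonitrile moves the 4-chlorophenyl member's barrier by -2.3 kcal/mol and the pentafluorophenyl member's by -2.3 kcal/mol; the gap, the pentafluorophenyl member's barrier less the 4-chlorophenyl member's, stays at -2.0 kcal/mol: no move, to the tenth.

Among 539 counted pairs that 397 reactions of the class form, barriers move by 1.7 kcal/mol in the median, gaps by 0.5 kcal/mol, each taken without its sign; in eight of ten pairs the gap moves by 1.3 kcal/mol at most; counted over the 380 pairs whose gap is called in the gas phase: the same order in the conductor-like model of acetonitrile in 320, the other order in 3, too close to call in 57; the count holds this pair too.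

As for a further pair of this class, the gap in the conductor-like model of acetonitrile is estimated as the gap in the gas phase, plus or minus 1.3 kcal/mol in eight cases of ten; a single barrier is another matter: its median move, 1.7 kcal/mol, is at least twice the gap's, 0.5 kcal/mol; what is counted is how the change of medium carries through a pair, not the error of the continuum model.

The gap of this pair moves by 0.0 kcal/mol, which lies within the 1.3 kcal/mol of eight in ten; the order of the two holds, with the pentafluorophenyl member the lower in the gas phase as in the conductor-like model of acetonitrile.

How often such an estimate holds was counted on some computed cases of the class; for further cases it may hold less often.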